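At the reactant end of the path, before any bond has started to change, we have a cyclopentene with a pentafluorophenyl ring on one of its alkene carbons. The step as drawn is `Fc1c(F)c(F)c([C:3]2=[CH:9][CH2:6]C[CH2:4]2)c(F)c1F>>Fc1c(F)c(F)c([C:3]2=[CH:4]C[CH:6]=[CH:9]2)c(F)c1F.[H][H]`. The step drawn here, read from left to right, is a loss of dihydrogen from a five-membered ring (a 1,4-elimination across the ring).

Start with the substrate. The carbocycle has five atoms; going round the ring, they are C3, C9, C6, an unlabelled methylene carbon and C4. C3 and C9 carry the double bond. C3 has no hydrogen and bears the aryl ring, whose five remaining positions all carry fluorine. C9 is an alkene carbon with one hydrogen. C6 is the methylene carbon next to C9, and C4 is the methylene carbon next to C3. The unlabelled methylene carbon stands between C6 and C4.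

Two hydrogens take part: H6 on C6 and H4 on C4. The H6-C6 bond breaks and the C4-H4 bond breaks. The two hydrogens leave as one molecule through a new H6-H4 bond, so one bond forms and two break. No reagent is drawn beyond the substrate: one molecule goes in and two come out.

The carbon skeleton stays whole, but its double bonds change places. C6-C9 rises to a double bond. C3-C4 rises to a double bond. C9-C3 drops to a single bond. The product is a cyclopentadiene with the double bonds C3-C4 and C6-C9 linked through C9-C3. The unlabelled methylene carbon keeps both of its hydrogens.

Now look at what the reacting atoms carry. The aryl ring stands on C3 and stays there from one end of the path to the other. C3 is bonded to C4, one of the carbons that gives up a hydrogen, and to C9. C6, the other such carbon, is two bonds away from C3. The four-carbon stretch C4, C3, C9, C6 therefore has the aryl ring on an inner carbon and a departing hydrogen at each end. Beyond their ring bonds, C4, C6 and C9 carry hydrogen alone. The fluorines stand on the aryl ring alone, two of them on the carbons flanking the one bonded to C3.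

How far have H6-H4, H6-C6 and C4-H4 come at the saddle point?

At B3LYP-D3(BJ)/def2-SVP in the gas phase: electronic energies, counted from the minimum at the reactant end of the path; a bond's progress is the share made of its change in Wiberg bond order between the path's two ends. 60.5 kcal/mol is the barrier, +31.1 kcal/mol the reaction energy. The saddle point has H6-H4 at 0.98 Å (bond order 0.49), H6-C6 at 1.59 Å (bond order 0.38) and C4-H4 at 1.57 Å (bond order 0.40). The 128 steps of its class, computed alike, have a median of 47% for how far the three forming and breaking bonds have come at the saddle point, and eight of ten lie between 45% and 55%; here it is 55% on the mean: this step lies at the upper edge of that span, within a point of its end. Halved at the median of their reaction energies, +10.1 kcal/mol, these steps show a median of 45% at the saddle points of the less uphill half and of 48% in the other half: in this class the bonds have come less far at the saddle points of the less uphill steps; this step is of the more uphill half. Beside two other classes computed alike, from the most downhill on, each with its median reaction energy and the median of how far the bonds have come at its saddle points: a 1,3-dipolar cycloaddition of a nitrile oxide to an alkene, 1,461 steps: -34.6 kcal/mol, 26%; a [2+2] cycloaddition of a ketene with an alkene to a cyclobutanone, 53 steps: -28.4 kcal/mol, 41%; this step's class, 128 steps: +10.1 kcal/mol, 47%. Eight of ten or more of the steps of this step's class keep within 8 points of its median; allow for as much on a next step of the class; less far the less uphill that next step is. At the more reliable ωB97M-V/def2-TZVP the median reaction energy for the 1,3-dipolar cycloaddition of a nitrile oxide to an alkene would be about -45 kcal/mol in place of -34.6 kcal/mol.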